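A: Take `C=[CH:6][CH:9](N)[CH2:7][NH:12]C>>N[CH:9]=[CH2:7].C=[CH:6][NH:12]C` as the first reaction and `O=[CH:10][NH:11]C1CC1>>[H][H].O=[C:10]=[N:11]C1CC1` as the second reaction.

B: Begin at C9 and name what sits on it.

A: One molecule goes in, `C=[CH:6][CH:9](N)[CH2:7][NH:12]C`, a diamine with an alkene at one end. C9 carries a primary amino group, one hydrogen, a vinyl group attached through C6, and a methylene, C7. That methylene leads on to N12, a secondary amine with a methyl group on it. Counting everything but hydrogen, the molecule has five carbons and two nitrogens.

B: Name the bonds that change around C6 and N12.

A: There are four. N12-C6 forms, a link between nitrogen and carbon that is absent on the left. C9-C6 breaks, and the carbon chain is cut there. C7-N12 breaks too. C9-C7 rises to a double bond. That makes one bond formed, two broken, and one that gains order.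

B: Trace the ring through N12 at the transition state.

A: The reacting atoms form a ring of four atoms: C6, C9, C7 and N12, in that sequence around it. N12 starts on C7 and ends on C6, carrying its methyl group and its hydrogen across. Every hydrogen of the molecule stays on the atom that held it on the left.

B: Count neighbours at C9 and C7.

A: C9 has four neighbours on the left and three on the right: it keeps the amino nitrogen, its hydrogen and C7, and the vinyl carbon C6 is gone. C7 likewise goes from four neighbours to three, keeping C9 and its two hydrogens. C6 and N12 have three neighbours at both ends of the drawing, each trading one partner.

B: Read me the right side, starting from the amino group on C9.

A: Two molecules stand there. `[CH2:7]=[CH:9]N` is the two-carbon fragment: C9 and C7 now make an alkene, and the primary amino group still sits on C9. `C=[CH:6][NH:12]C` is the three-carbon fragment: C6 keeps its double bond to the terminal methylene and now bears N12, whose methyl group is unchanged. Both are enamines, each with a nitrogen directly on an alkene carbon. The left side held one carbon-carbon double bond and the right side holds two.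

B: C6 now carries N12, and the carbon chain is in two.

A: Each barrier is counted from the minimum at the reactant end of the path; all stand at ωB97M-V/def2-TZVP on geometries from B3LYP-D3(BJ)/def2-SVP in the gas phase. Temperature 298.15 K; zero-point and thermal terms from a frequency calculation at B3LYP-D3(BJ)/def2-SVP. From electronic energy to free energy, the first reaction's barrier in kcal/mol reads 79.2 (electronic energy), 76.9 (zero-point energy added), 76.7 (enthalpy), 77.5 (free energy, harmonic, 1 atm), 77.4 (free energy, low modes after Grimme, 1 M).

B: Turn to the formyl group on N11.

A: One molecule goes in here too, `O=[CH:10][NH:11]C1CC1`, a formamide with a cyclopropyl group on nitrogen. C10 is the formyl carbon: it carries the oxygen through a double bond, H10, and N11. N11 carries H11 and the cyclopropyl group, whose three carbons make a three-membered ring. Counting everything but hydrogen, the molecule has four carbons, one nitrogen and one oxygen.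

B: List the changes at H10 and H11.

A: H10-H11 forms, a bond between the two hydrogens that is absent on the left. C10-H10 breaks. N11-H11 breaks. C10-N11 rises to a double bond. The count is again one bond formed, two broken, and one that gains order. At the transition state the reacting atoms form a ring of four atoms: H10, C10, N11 and H11.

B: Give me the neighbours of C10 and N11 on the right.

A: C10 goes from three neighbours to two, the oxygen and N11. N11 also goes from three to two, C10 and the ring carbon of the cyclopropyl group. The right side holds `[H][H]`, a hydrogen molecule made from H10 and H11, and `O=[C:10]=[N:11]C1CC1`, an isocyanate with C10 between the oxygen and N11. What is new at the end is that two-atom molecule and the pair of adjacent double bonds at C10.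

A: The second reaction's barrier in kcal/mol: electronic energy 84.1; with zero-point energy 77.4; enthalpy 77.5; free energy (harmonic, 1 atm) 76.8; free energy (low modes after Grimme, 1 M) 77.1.

B: The cyclopropyl ring on N11 keeps all three of its carbon-carbon bonds from left to right.

A: A move of the standard state from 1 atm to 1 M changes neither free-energy barrier: one species goes in and one saddle point comes out in each reaction. What is left of the last step once the standard state is set aside, about -0.2 in the first reaction and about +0.3 kcal/mol in the second, is the low modes' treatment after Grimme.

B: Set the four ring atoms of each reaction next to each other, carbon, nitrogen and hydrogen by element.

A: The first reaction has three carbons and one nitrogen in its ring of reacting atoms. The second reaction has one carbon, one nitrogen and two hydrogens. The first reaction cuts a carbon-carbon bond and moves a nitrogen from one carbon to another. The second reaction takes two hydrogens off neighbouring atoms and leaves every bond between heavy atoms in place, with one of them raised to a double bond. Read off the two drawings, in the second reaction a hydrogen is among the atoms whose bonds form or break, in the first reaction none is; both start from one molecule and end as more than one; the two are paired because their electronic barriers lie within 5.0 kcal/mol, their heavy atoms within three, they share no molecule and are not of one class. The second reaction's barrier is the higher by 4.9 kcal/mol in electronic energy; in free energy (low modes after Grimme, 1 M) no more than 1.0 kcal/mol lies between the two. Step by step, the first reaction's barrier less the second's changes by +4.4 with zero-point energy, by -0.3 on the way to enthalpy, by +1.5 on the way to free energy and by -0.4 kcal/mol in the last step: together +5.2 kcal/mol, from -4.9 kcal/mol in electronic energy to +0.3 kcal/mol in free energy (low modes after Grimme, 1 M); a plus raises the first reaction's barrier against the second's. Of the four steps zero-point energy moves the gap most; that step leads in 81 of every 100 pairs of this kind (a hydrogen at the changing bonds in one reaction alone; both from one molecule to more than one) drawn as this one is, computed alike, in which one step leads at all. With zero-point energy the second reaction's barrier changes by -6.7 and the first reaction's by -2.3 kcal/mol: the lower step, by 4.4 kcal/mol, is the second reaction's.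

B: C10-H10 sits on the formyl carbon of the second reaction, next to the double bond to oxygen.

A: In the calculation, the first reaction has twelve modes above 2,500 cm-1 in the reactant and twelve at the saddle point; the second has seven and five; in both the first count equals the number of bonds to hydrogen atoms; C10-H10 and N11-H11, the two bonds to hydrogen that break in the second reaction, stand beside two such modes that are missing at its saddle point; the first reaction has no bond to hydrogen that breaks and keeps every such mode.

B: On the right of the second drawing the cyclopropyl group still holds its five hydrogens, and H10 and H11 stand bonded to each other.

A: For the bonds to hydrogen and for everything else, the first reaction's zero-point step has +0.4 from the modes above 2,500 cm-1 and -2.7 kcal/mol from all other modes together, the second's -9.4 and +2.7 kcal/mol: the part of the modes above 2,500 cm-1 is the lower in the second reaction, by 9.8 kcal/mol. Back on our own two drawings, as in 82 of 100 pairs of this kind, the reaction with a hydrogen among the atoms whose bonds form or break has the lower zero-point step; this share is counted over all pairs of the kind, and asks only which zero-point step is the lower. The modes above 2,500 cm-1 are the stretches of the bonds to hydrogen; in the second reaction the two bonds to hydrogen that break have no such stretch at the saddle point, and these stretches' zero-point energy comes off the barrier; the modes above 2,500 cm-1 put 9.8 kcal/mol between the two zero-point steps, and all other modes together take back 5.4 kcal/mol of it.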